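What sits on the reacting atoms as drawn? The step is `C[Si](C)(C)/[C:6](=[CH:9]/[O:8][C:5](C)=O)[C:7](C)=[O:4]>>C[Si](C)(C)/[C:6]([CH:9]=[O:8])=[C:7](\C)[O:4][C:5](C)=O`. C5 is the carbonyl carbon of an acetyl group, bonded to O8 on the left side and to O4 on the right side. O8 stands on C9, which carries one hydrogen and is double-bonded to C6. C6 bears the trimethylsilyl group and is joined to C7, and C7 carries a methyl group and the ketone oxygen O4. What has to change? O4-C5 forms and O8-C5 breaks. C9-O8 and C7-C6 each rise to a double bond, while O4-C7 and C6-C9 each drop to a single bond.

The step drawn here, read from left to right, is a 1,5-shift of an acyl group between the two oxygens of an enol ester of a 1,3-dicarbonyl compound.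

What would that cost? The forecaster pictured C5 as tetrahedral-like at the saddle point with both oxygens partly bonded. The forecaster expected a polar saddle point, and it reasoned that no solvent would be there to stabilise the charge separation. It also thought the enone would have to be forced into a rigid cyclic geometry. These should push the barrier up. And the balance of the two sides? The forecaster reasoned that trading a ketone for an aldehyde would cost energy. The more substituted alkene, which the forecaster mistakenly took to be more conjugated too (the C=C is conjugated with one carbonyl group in reactant and product alike), should give part of that back, and the product should end slightly uphill.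

Now the barrier itself: how high, and counted from where? Barriers are counted from the reactant at its lowest located minimum; unless something else is named they are given in electronic energy, in the gas phase, at ωB97M-V/def2-TZVP//B3LYP-D3(BJ)/def2-SVP. The calculation finds a barrier in electronic energy above the reactant at its lowest located minimum at ωB97M-V/def2-TZVP//B3LYP-D3(BJ)/def2-SVP in the gas phase that comes to 19.8 kcal/mol. The blind forecast of 30.0 kcal/mol for the barrier in electronic energy above the reactant at its lowest located minimum at ωB97M-V/def2-TZVP//B3LYP-D3(BJ)/def2-SVP in the gas phase lies 10.2 kcal/mol over the calculated value.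

Does the kind of energy move that figure? Once the vibrations count, the step shows a barrier in electronic energy with zero-point energy above the reactant at its lowest located minimum at ωB97M-V/def2-TZVP//B3LYP-D3(BJ)/def2-SVP in the gas phase that comes to 19.2 kcal/mol. The enthalpy of activation is the enthalpy difference between saddle point and reactant: electronic energy plus zero-point and thermal energy, plus the pressure-volume term. Here the climb stands as a barrier in enthalpy above the reactant at its lowest located minimum at ωB97M-V/def2-TZVP//B3LYP-D3(BJ)/def2-SVP in the gas phase that comes to 18.6 kcal/mol. What of free energy? The harmonic treatment yields a barrier in free energy (harmonic, 1 atm) above the reactant at its lowest located minimum at ωB97M-V/def2-TZVP//B3LYP-D3(BJ)/def2-SVP in the gas phase that comes to 21.1 kcal/mol. Does the handling of the low modes matter? The calculation has a barrier in free energy (low modes after Grimme, 1 atm) above the reactant at its lowest located minimum at ωB97M-V/def2-TZVP//B3LYP-D3(BJ)/def2-SVP in the gas phase that comes to 20.2 kcal/mol. And the standard state? The other choice brings a barrier in free energy (harmonic, 1 M) above the reactant at its lowest located minimum at ωB97M-V/def2-TZVP//B3LYP-D3(BJ)/def2-SVP in the gas phase that comes to 21.1 kcal/mol and a barrier in free energy (low modes after Grimme, 1 M) above the reactant at its lowest located minimum at ωB97M-V/def2-TZVP//B3LYP-D3(BJ)/def2-SVP in the gas phase that comes to 20.2 kcal/mol.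

What happens when the method changes on the same geometries? With the saddle point and the minima on both sides kept as optimised at B3LYP-D3(BJ)/def2-SVP, the barrier in electronic energy above the reactant at its lowest located minimum in the gas phase comes to 18.7 kcal/mol at B3LYP-D3(BJ)/def2-SVP, 21.5 kcal/mol at M06-2X/6-311+G(d,p), 22.1 kcal/mol at M06-2X/6-31G(d), 22.0 kcal/mol at M06-2X/def2-TZVP and 19.8 kcal/mol at ωB97M-V/def2-TZVP. Taken one at a time, going from B3LYP-D3(BJ)/def2-SVP to M06-2X/6-311+G(d,p)//B3LYP-D3(BJ)/def2-SVP, in electronic energy in the gas phase, raises the barrier, counted from the reactant at its lowest located minimum, by 2.8 kcal/mol. Going from B3LYP-D3(BJ)/def2-SVP to M06-2X/6-31G(d)//B3LYP-D3(BJ)/def2-SVP, in electronic energy in the gas phase, raises the barrier, counted from the reactant at its lowest located minimum, by 3.4 kcal/mol. Likewise, going from B3LYP-D3(BJ)/def2-SVP to M06-2X/def2-TZVP//B3LYP-D3(BJ)/def2-SVP, in electronic energy in the gas phase, raises the barrier, counted from the reactant at its lowest located minimum, by 3.3 kcal/mol.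

Where does the step lead? The path closes on a 3.4 kcal/mol reaction energy in electronic energy between the minima at the two ends of the path at ωB97M-V/def2-TZVP//B3LYP-D3(BJ)/def2-SVP in the gas phase. The step also carries a 1.5 kcal/mol reaction energy in electronic energy between the minima at the two ends of the path at B3LYP-D3(BJ)/def2-SVP in the gas phase. It further carries a 7.4 kcal/mol reaction energy in electronic energy between the separate, relaxed molecules of the two sides at ωB97M-V/def2-TZVP//B3LYP-D3(BJ)/def2-SVP in the gas phase. The blind forecast of 1.5 kcal/mol for the reaction energy in electronic energy between the separate, relaxed molecules of the two sides at ωB97M-V/def2-TZVP//B3LYP-D3(BJ)/def2-SVP in the gas phase lies 5.9 kcal/mol under the calculated value.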